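`CCC(=O)[C@:5](C)([CH2:1][CH:7]=[CH2:9])[CH:8]=[CH2:4]>>CCC(=O)/[C:5](C)=[CH:8]\[CH2:4][CH2:9][CH:7]=[CH2:1]`

`C[C@@:5](C1OCCO1)([CH2:1][CH:7]=[CH2:9])[CH:8]=[CH2:4]>>C/[C:5](C1OCCO1)=[CH:8]/[CH2:4][CH2:9][CH:7]=[CH2:1]`

The pair shown is made of two reactions of a single class: from left to right as drawn, a Cope rearrangement each time.

The single change between the two structures: the propanoyl member carries a propanoyl group on C5, and the 1,3-dioxolan-2-yl member carries a 1,3-dioxolan-2-yl group there, attached through the ring carbon between the two oxygens. Left-hand side, both members: C5 is a quaternary carbon with four carbon neighbours, namely the changed group, a methyl group, C1 of an allyl arm (C7 doubly bonded to C9) and C8 of a vinyl arm (C8 doubly bonded to C4). Right-hand side, both members: an open chain, with C5 doubly bonded to C8, then C4, C9 and C7 in a row, and a double bond between C7 and C1 at the end. New on the right-hand side: the single bond C9-C4 and the double bonds C5-C8 and C7-C1. Gone: the single bond C1-C5 and the double bonds C9-C7 and C8-C4, which are single bonds there. The changed group sits directly on C5, an atom whose bonds change, on both sides: on the left-hand side on the quaternary carbon that holds C1, on the right-hand side on one end of the C5-C8 double bond.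

Lower means more negative or less positive, and a lower member is named only where the two differ by more than 1.0 kcal/mol; at neither level is a structure relaxed again: reactants and products stand as optimised at B3LYP-D3(BJ)/def2-SVP; either member's reaction energy is a difference between the reactant and the product, each at its lowest located minimum: right-hand side less left-hand side; the four reaction energies are electronic energies, computed for the gas phase.

For the reaction energy at B3LYP-D3(BJ)/def2-SVP the calculation returns -4.6 kcal/mol for the propanoyl member and -0.1 kcal/mol for the 1,3-dioxolan-2-yl member; the propanoyl member's reaction energy is the lower of the two, by 4.5 kcal/mol.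

The reaction energies at ωB97M-V/def2-TZVP are -1.7 kcal/mol (the propanoyl member) and 1.1 kcal/mol (the 1,3-dioxolan-2-yl member); the propanoyl member's reaction energy is the lower of the two, by 2.8 kcal/mol.

Subtracting the propanoyl member's reaction energy from the 1,3-dioxolan-2-yl member's gives the energy of a formal exchange: the 1,3-dioxolan-2-yl member's reaction forwards, the propanoyl member's backwards.

The shifts from B3LYP-D3(BJ)/def2-SVP to ωB97M-V/def2-TZVP are +2.9 kcal/mol (the propanoyl member) and +1.2 kcal/mol (the 1,3-dioxolan-2-yl member); that takes the difference from +4.5 kcal/mol to +2.8 kcal/mol: a change of 1.7 kcal/mol.

In this class, where 249 pairs of 192 reactions are counted, signs aside, the median is 1.7 kcal/mol for a reaction energy's shift and 0.7 kcal/mol for a difference's change, and 1.3 kcal/mol bounds the change in eight pairs out of ten; of 184 pairs with a lower member at B3LYP-D3(BJ)/def2-SVP, that member is still the lower at ωB97M-V/def2-TZVP in 155, the other one in none, and the call is too close in 29; this pair was itself counted.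

On a further pair from this class, the difference at B3LYP-D3(BJ)/def2-SVP is kept as the estimate at ωB97M-V/def2-TZVP, with 1.3 kcal/mol either way covering eight cases out of ten; in 155 of the 184 ranked pairs the lower member stays the same; the 0.7 kcal/mol of a difference compares with 1.7 kcal/mol for a reaction energy on its own: at least double; the 1.3 kcal/mol reflects how the differences scatter, not how accurate either level is.

For this pair the rule is off by 1.7 kcal/mol, a miss outside the 1.3 kcal/mol that covers eight pairs in ten; the propanoyl member stays the lower member, at B3LYP-D3(BJ)/def2-SVP and at ωB97M-V/def2-TZVP.

How often such an estimate holds was counted on some computed cases of the class; for further cases it may hold less often.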